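On the reactant side we draw one open chain: a ketone carbonyl carrying, on one hand, a carbon with two hydroxyl groups and, on the other, an alkene that ends in a hydroxyl group. Here is the whole change, `O=[C:4](/[CH:9]=[CH:5]\O)[CH:6](O)O>>O=[C:4]=[CH:9][C@H:5](O)[CH:6](O)O`. The bond C6-C5 forms, the bond C6-C4 breaks, and the product side shows a ketene.

Bond by bond, the Wiberg order (IAO basis, at B3LYP-D3(BJ)/def2-SVP) at the reactant end of the path, then at the transition state, then at the product end: C6-C5 0.00, 0.24, 0.95; C6-C4 0.92, 0.41, 0.00; C4-C9 1.10, 1.46, 1.69; C5-C9 1.66, 1.18, 1.00.

C6 is the carbon with the two hydroxyl groups, and both of its bonds on our list run into the ring of four atoms at the transition state; among the bonds that form or break the one furthest along at the transition state is C6-C4, which breaks, at 55% of its change in bond order; the one least far along is C6-C5, which forms, at 26%.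

A synchronicity of 1 would mean that the bonds that form or break (C6-C5 and C6-C4) have all gone through the same share of their change in bond order at the transition state; it is 0.63, and the bonds that only change their order are not counted in it.

Atom by atom, the IAO charge, at B3LYP-D3(BJ)/def2-SVP, in e at the reactant end of the path, the transition state, the product end: C6 0.23, 0.10, 0.27; C4 0.33, 0.37, 0.44; C9 -0.32, -0.38, -0.38; C5 0.12, 0.24, 0.09.

C5 is the alkene carbon that bears the hydroxyl group, the place where the migrating carbon C6 lands, and for these two atoms the calculation finds this: of the three places it is at the transition state that C6 is most negative: by 0.13 e against the reactant end of the path, by 0.17 e against the product end; of the three places it is at the transition state that C5 is most positive: by 0.12 e against the reactant end of the path, by 0.15 e against the product end.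

Reactant end of the path, transition state, product end: in that order, the sum of the Wiberg orders of the changing bonds that end at one atom: C6 (C6-C5 and C6-C4): 0.92, 0.65, 0.95, the transition state's the lowest of the three; C5 (C6-C5 and C5-C9): 1.66, 1.42, 1.95, the transition state's the lowest of the three.

Lowest at the transition state, by 0.10 or more against both ends, in 95, neither lowest nor highest by that much in 5, highest in 0: that is how the sum of the orders of an atom's changing bonds stands in every 100 labelled atoms, in the steps computed for this set as this one was, that have two or more such bonds and are more negative at the transition state than at either end of the path; C6 is among the 95 with the lowest sum at the transition state.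

For the passage of the dihydroxymethyl group from the carbonyl carbon C4 across to C5, we get a 90.4 kcal/mol barrier in electronic energy above the minimum at the reactant end of the path at ωB97M-V/def2-TZVP//B3LYP-D3(BJ)/def2-SVP in the gas phase.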